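`C[C:6]1=[CH:7][CH2:3][S:4](=O)(=O)[CH2:1][CH:2]=[C:8]1C(F)F>>C/[C:6]([CH:7]=[CH2:3])=[C:8](\C(F)F)[CH:2]=[CH2:1].O=[S:4]=O`

`C[C:6]1=[CH:7][CH2:3][S:4](=O)(=O)[CH2:1][CH:2]=[C:8]1c1ccco1>>C/[C:6]([CH:7]=[CH2:3])=[C:8](\c1ccco1)[CH:2]=[CH2:1].O=[S:4]=O`

The two reactions drawn here belong to one class: read from left to right, each is a cheletropic loss of sulfur dioxide from a 2,7-dihydrothiepine 1,1-dioxide to a hexa-1,3,5-triene whose middle double bond is cis along the chain.

What stays the same in both reactions is the seven-membered ring and everything that happens to it. In the difluoromethyl member and in the 2-furyl member, the ring runs through S4, C1, C2, C8, C6, C7 and C3 and closes back on S4. S4 carries two oxygens and is bonded to the methylene carbons C1 and C3. Both reactants have a methyl group on C6, and the two ring double bonds are C7-C6 and C8-C2.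

Two bonds break, C3-S4 and C1-S4, and no new bond forms between atoms that were apart. Each of C3-C7, C6-C8 and C2-C1 rises to a double bond. Each of C7-C6 and C8-C2 drops to a single bond.

The one group that is changed stands on C8: a difluoromethyl group in the difluoromethyl member and a 2-furyl group in the 2-furyl member. C8 is bonded to neither breaking bond's carbon partner on sulfur: C2 stands between C8 and C1, and C6 and C7 stand between C8 and C3. The ring bonds at C8 are themselves C8-C2 and C6-C8, both of which change as drawn.

Each reaction gives sulfur dioxide, holding S4, and an open six-carbon chain running C1, C2, C8, C6, C7, C3, with double bonds at both ends and in the middle. The methyl group stays on C6 and the changed group stays on C8.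

For either member a barrier is the height above the reactant at its lowest located minimum; one set of geometries, from B3LYP-D3(BJ)/def2-SVP, serves both kinds of energy, and the harmonic frequencies come from there too; the level and the medium stay the same throughout: B3LYP-D3(BJ)/def2-SVP, in the gas phase; two barriers that lie 1.0 kcal/mol or less apart count as too close to call; 298.15 K and 1 atm, ideal gas, are the conditions of the free energies.

In electronic energy the calculation gives 23.5 kcal/mol for the difluoromethyl member and 21.7 kcal/mol for the 2-furyl member; the gap is 1.8 kcal/mol, and the lower barrier is the 2-furyl member's.

In free energy, the difluoromethyl member has a barrier of 18.8 kcal/mol and the 2-furyl member one of 17.8 kcal/mol; the gap, 1.0 kcal/mol, is too close to call.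

The change from electronic energy to free energy moves the difluoromethyl member's barrier by -4.7 kcal/mol and the 2-furyl member's by -3.9 kcal/mol; the 2-furyl member's barrier less the difluoromethyl member's makes a gap of -1.8 kcal/mol before the change and of -1.0 kcal/mol after, a move of 0.8 kcal/mol.

Over 128 counted pairs, made of 92 reactions of this class, the same change of the kind of energy moves a barrier by 4.3 kcal/mol in the median and a pair's gap by 0.4 kcal/mol, sizes without sign; eight of ten gaps move by 0.8 kcal/mol or less; 67 of the pairs have a gap that is called in electronic energy: in free energy the order is kept in 53 of these, turned round in none and too close to call in 14; this pair is one of those counted.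

With a further pair of the class in view, the gap in electronic energy carries over to free energy as it is, within 0.8 kcal/mol in eight cases of ten; a single barrier is another matter: its median move, 4.3 kcal/mol, is at least twice the gap's, 0.4 kcal/mol; the 0.8 kcal/mol comes from the spread of the gaps' moves and says nothing of the error of the harmonic treatment.

This pair's own move of the gap, 0.8 kcal/mol, lies within the 0.8 kcal/mol that covers eight cases of ten; the 2-furyl member has the lower barrier in electronic energy; in free energy the two are too close to call.

How often such an estimate holds was counted on some computed cases of the class; for further cases it may hold less often.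

Outside that comparison, on the same geometries, the more reliable ωB97M-V/def2-TZVP gives electronic barriers of 40.3 kcal/mol for the difluoromethyl member and 39.5 kcal/mol for the 2-furyl member. By those values the two barriers are too close to rank.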